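`CCc1cccc(-[n:6]2[n:8][n:1][c:3](C)[n:9]2)c1`

The bonds to name are C3-N1 and N6-N8, and you can read them off `CCc1cccc(-[n:6]2[n:8][n:1][c:3](C)[n:9]2)c1>>CCc1cccc([N-:6][N+:9]#[C:3]C)c1.[N:8]#[N:1]`: both break, and no bond forms. Where are they? The drawn five-membered ring runs N6, N8, N1, C3, N9, with a benzene ring carrying an ethyl group on N6 and a methyl group on C3. What remains once those two bonds are gone? N8 and N1 leave as dinitrogen, and N8-N1 is drawn as a triple bond there. N6, N9 and C3 remain as an open chain, with a negative charge on N6, a positive charge on N9, and C3-N9 drawn as a triple bond.

As drawn, from left to right, this step is a loss of dinitrogen from a 2-substituted tetrazole to a nitrile imine.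

So you have three open questions. How high is the barrier, what is the reaction energy, and how far do those two numbers differ from level to level? The saddle point and the minima on both sides were optimised at B3LYP-D3(BJ)/def2-SVP, and every other level you meet here is a single point on those geometries. One convention for you: unless the sentence names something else, read every energy as electronic energy at B3LYP-D3(BJ)/def2-SVP in the gas phase and every barrier as measured from the minimum at the reactant end of the path.

Start at the geometry's own level, which gives a barrier of 39.6 kcal/mol in electronic energy above the minimum at the reactant end of the path at B3LYP-D3(BJ)/def2-SVP in the gas phase. The two ends of the path stand apart by a reaction energy of 18.9 kcal/mol in electronic energy between the minima at the two ends of the path at B3LYP-D3(BJ)/def2-SVP in the gas phase.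

Now keep the basis set and look at B3LYP/def2-SVP: what is the barrier there? This single point yields a barrier of 39.5 kcal/mol in electronic energy above the minimum at the reactant end of the path at B3LYP/def2-SVP//B3LYP-D3(BJ)/def2-SVP in the gas phase. Beside it stands a reaction energy of 18.1 kcal/mol in electronic energy between the minima at the two ends of the path at B3LYP/def2-SVP//B3LYP-D3(BJ)/def2-SVP in the gas phase. With B3LYP-D3(BJ)/def2-SVP as the reference, B3LYP/def2-SVP//B3LYP-D3(BJ)/def2-SVP moves the barrier, counted from the minimum at the reactant end of the path, by no more than 0.1 kcal/mol, in electronic energy in the gas phase: the two values count as about the same.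

What happens if you exchange the basis set alone? That brings you to B3LYP-D3(BJ)/6-31G(d). Here you read a barrier of 39.0 kcal/mol in electronic energy above the minimum at the reactant end of the path at B3LYP-D3(BJ)/6-31G(d)//B3LYP-D3(BJ)/def2-SVP in the gas phase. The two ends of the path come out with a reaction energy of 20.8 kcal/mol in electronic energy between the minima at the two ends of the path at B3LYP-D3(BJ)/6-31G(d)//B3LYP-D3(BJ)/def2-SVP in the gas phase. With B3LYP-D3(BJ)/def2-SVP as the reference, B3LYP-D3(BJ)/6-31G(d)//B3LYP-D3(BJ)/def2-SVP moves the barrier, counted from the minimum at the reactant end of the path, by no more than 0.6 kcal/mol, in electronic energy in the gas phase: the two values count as about the same.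

Next, a new functional on that basis set: how high is the barrier at M06-2X/6-31G(d)? This single point yields a barrier of 48.2 kcal/mol in electronic energy above the minimum at the reactant end of the path at M06-2X/6-31G(d)//B3LYP-D3(BJ)/def2-SVP in the gas phase. With it comes a reaction energy of 23.3 kcal/mol in electronic energy between the minima at the two ends of the path at M06-2X/6-31G(d)//B3LYP-D3(BJ)/def2-SVP in the gas phase. With B3LYP-D3(BJ)/def2-SVP as the reference, M06-2X/6-31G(d)//B3LYP-D3(BJ)/def2-SVP gives a barrier, counted from the minimum at the reactant end of the path, that is 8.6 kcal/mol higher, in electronic energy in the gas phase.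

Two levels remain, and they share one functional, so take them one basis set after the other. What does ωB97X-D/def2-SVP give? You find a barrier of 50.3 kcal/mol in electronic energy above the minimum at the reactant end of the path at ωB97X-D/def2-SVP//B3LYP-D3(BJ)/def2-SVP in the gas phase. Beside it stands a reaction energy of 26.4 kcal/mol in electronic energy between the minima at the two ends of the path at ωB97X-D/def2-SVP//B3LYP-D3(BJ)/def2-SVP in the gas phase. With B3LYP-D3(BJ)/def2-SVP as the reference, ωB97X-D/def2-SVP//B3LYP-D3(BJ)/def2-SVP gives a barrier, counted from the minimum at the reactant end of the path, that is 10.7 kcal/mol higher, in electronic energy in the gas phase.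

And the last one, ωB97X-D/6-311+G(d,p)? Here you read a barrier of 46.8 kcal/mol in electronic energy above the minimum at the reactant end of the path at ωB97X-D/6-311+G(d,p)//B3LYP-D3(BJ)/def2-SVP in the gas phase. With it comes a reaction energy of 21.8 kcal/mol in electronic energy between the minima at the two ends of the path at ωB97X-D/6-311+G(d,p)//B3LYP-D3(BJ)/def2-SVP in the gas phase. With B3LYP-D3(BJ)/def2-SVP as the reference, ωB97X-D/6-311+G(d,p)//B3LYP-D3(BJ)/def2-SVP gives a barrier, counted from the minimum at the reactant end of the path, that is 7.2 kcal/mol higher, in electronic energy in the gas phase.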